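A: `N[C:5](O)=[O:11].C[C:2](C)=[NH:12]>>C[C:2]1(C)[O:11][C:5](N)(O)[NH:12]1` is the first reaction, and `N/[CH:9]=[C:4](\N)C[C:3](O)=[O:6]>>N[CH:9]1[O:6][C:3]2(O)C[C:4]21N` is the second reaction.
B: Take the first reaction. What goes in?
A: Two molecules. One is carbamic acid, `N[C:5](O)=[O:11]`. Its carbon C5 bears an amino group and a hydroxyl group and is doubly bonded to O11. The other is the imine `C[C:2](C)=[NH:12]`. Its carbon C2 bears two methyl groups and is doubly bonded to N12, and N12 carries one hydrogen.
B: Which atoms meet?
A: The imine nitrogen N12 goes to the carbonyl carbon C5, and the carbonyl oxygen O11 goes to the imine carbon C2. N12-C5 forms, and C2-O11 forms. C5-O11 drops to a single bond, and C2-N12 drops to a single bond.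
B: And the shape at the saddle point?
A: The reacting atoms C2, N12, C5 and O11 form a ring of four atoms there.
B: What is there at the end that was not there at the start?
A: The product `C[C:2]1(C)[O:11][C:5](N)(O)[NH:12]1` is a saturated ring of four atoms, with one oxygen and one nitrogen in it. C5 now has four single bonds: to the amino group, to the hydroxyl group, to O11 and to N12. C2 still has its two methyl groups, and N12 still has its hydrogen. Both double bonds are gone.
B: Then the energies. Which method, and from where is each barrier counted?
A: The level is ωB97M-V/def2-TZVP on geometries from B3LYP-D3(BJ)/def2-SVP in the gas phase throughout; the first reaction's barriers are counted from the separated molecules, the second's from the minimum at the reactant end of the path. The frequencies at B3LYP-D3(BJ)/def2-SVP give the zero-point and thermal terms; the temperature is 298.15 K.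
B: How high does the calculation put the barrier of the first reaction, kind of energy by kind of energy?
A: The first reaction's barrier in kcal/mol: electronic energy 49.4; with zero-point energy 50.3; enthalpy 49.4; free energy (harmonic, 1 atm) 63.7; free energy (low modes after Grimme, 1 M) 61.9.
B: Now the second reaction. What goes in there?
A: One chain, `N/[CH:9]=[C:4](\N)C[C:3](O)=[O:6]`. At one end C9 bears a hydrogen and an amino group and is doubly bonded to C4. C4 bears an amino group of its own and a methylene group. That methylene group leads to the carboxylic acid carbon C3, which bears a hydroxyl group and is doubly bonded to O6.
B: Which bonds change?
A: The acid carbon C3 goes to C4, and the carbonyl oxygen O6 goes to C9. C3-C4 forms, and C9-O6 forms. C4-C9 drops to a single bond, and C3-O6 drops to a single bond. At the saddle point the reacting atoms C3, C4, C9 and O6 form a ring of four atoms.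
B: C3 and C4 were already linked through the methylene group. What does that make of the product?
A: Two fused rings, `N[CH:9]1[O:6][C:3]2(O)C[C:4]21N`. C9, O6, C3 and C4 make up a ring of four atoms with one oxygen in it. C3, the methylene carbon and C4 make up a ring of three carbon atoms. C3-C4, the new bond, is the edge that the two rings share. C3 still has its hydroxyl group, and C4 and C9 still have their amino groups.
B: And the barrier of the second reaction in the five kinds of energy?
A: The barrier of the second reaction, kind by kind, in kcal/mol: 61.9 (electronic energy), 60.7 (with zero-point energy), 60.0 (enthalpy), 62.6 (free energy, harmonic, 1 atm), 62.0 (free energy, low modes after Grimme, 1 M).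
B: Where are the two alike, read off the drawings?
A: In each, the carbon-oxygen double bond of an acid group and another double bond turn into a ring of four atoms. In each, two bonds form and two double bonds drop to single bonds. In each product the former carbonyl carbon bears a hydroxyl group and the ring oxygen.
B: And where do they part?
A: The partner double bond is carbon-nitrogen in the first reaction and carbon-carbon in the second reaction. The new bonds are one carbon-nitrogen and one carbon-oxygen bond in the first reaction, one carbon-carbon and one carbon-oxygen bond in the second reaction. The first product has one ring, the second product two. Methyl groups stand on the imine carbon, amino groups on both alkene carbons. There is much that differs.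
B: How many molecules go into each, and is a hydrogen among the reacting atoms?
A: Two molecules go into the first reaction, one into the second reaction; in neither is a hydrogen among the atoms whose bonds form or break.
B: What happens to each barrier between enthalpy and free energy?
A: In the calculation, from enthalpy to free energy (harmonic, 1 atm) the first reaction's barrier shifts by +14.3 kcal/mol and the second reaction's by +2.6 kcal/mol; 11.7 kcal/mol lies between the two steps, and the higher one is the first reaction's.
B: How do these two steps stand among other computed reactions of their kind?
A: Among the 1,302 computed reactions from two molecules the step from enthalpy to free energy has a median of +12.4 kcal/mol and its first and last tenth at +10.4 kcal/mol and +14.0 kcal/mol: the first reaction's, +14.3 kcal/mol, lies above the last. For the other, +2.6 kcal/mol is the second reaction's step from enthalpy to free energy; the 6,951 computed reactions from one molecule have a median of +0.4 kcal/mol, with the first tenth at -0.7 kcal/mol and the last at +1.7 kcal/mol: it lies above the last.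
B: The fifth kind of energy uses another standard state. What does that change do?
A: Moving the standard state from 1 atm to 1 M lowers the free-energy barrier by 1.9 kcal/mol at 298.15 K (RT ln 24.46) where two molecules become one saddle point, as in the first reaction, and leaves it as it is where one species goes in, as in the second reaction.
B: Which barrier stands above the other at the two ends of the series?
A: By the computed numbers, the second reaction's barrier is the higher in both: by 12.5 kcal/mol in electronic energy and by 0.1 kcal/mol in free energy (low modes after Grimme, 1 M), a gap narrower by 12.4 kcal/mol.
B: Is this pair alone in that?
A: The step from enthalpy to free energy is the higher for the reaction from two molecules, as in 100 of 100 pairs of this kind. Where two molecules must meet, the saddle point has less freedom of motion than the separate molecules; the entropy lost, times the temperature, adds to the free-energy barrier.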